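In `[CH:4]#[N+:6][S-:7]` the three reacting atoms form a chain: C4 is triply bonded to N6 and holds one hydrogen, N6 carries the formal positive charge, and S7 at the other end carries the formal negative charge. `C[C:9]#[CH:3]` is a terminal alkyne: C3 holds one hydrogen and C9 holds the methyl group. Each molecule has two reacting atoms, C4 and S7 in the one, C3 and C9 in the other. Joining them end to end closes a ring. The two possible products, `Cc1cnsc1` and `Cc1ccns1`, are five-membered rings of three carbons, one nitrogen and one sulfur, and they differ in the place of the methyl group.

Two pairings are open. On the substituted carbon at carbon path, `[CH:4]#[N+:6][S-:7].C[C:9]#[CH:3]>>C[c:9]1[cH:4][n:6][s:7][cH:3]1`, C4-C9 forms and S7-C3 forms, and the methyl-bearing carbon ends up bonded to C4. On the substituted carbon at sulfur path, `[CH:4]#[N+:6][S-:7].C[C:9]#[CH:3]>>C[c:9]1[s:7][n:6][cH:4][cH:3]1`, C4-C3 forms and S7-C9 forms, and the methyl-bearing carbon ends up bonded to sulfur. Two bonds form on each path, and the paths differ in which alkyne carbon meets which end of the chain.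

The forecaster pictured C4 as the electrophilic end of the first molecule. It thought that S7 would be the soft, electron-rich end. The forecaster reasoned that the methyl group would push density toward C3 and would leave C9 slightly electron-poorer. It judged that pairing C4 with C3 would suit the polarity of the two molecules. It thought that S7 would be the atom least sensitive to the methyl group. It argued that the opposite pairing would put C4 on its poorer partner. The electronic bias should be mild. The forecaster expected that the substituted carbon at sulfur path would have the lower barrier.

Barriers are counted from the separated molecules; unless something else is named they are given in electronic energy, in the gas phase, at ωB97M-V/def2-TZVP//B3LYP-D3(BJ)/def2-SVP. The blind forecast that the substituted carbon at sulfur path would have the lower barrier does not hold: the barrier in electronic energy above the separated molecules at ωB97M-V/def2-TZVP//B3LYP-D3(BJ)/def2-SVP in the gas phase on the substituted carbon at sulfur path, 11.6 kcal/mol, and that on the substituted carbon at carbon path, 12.5 kcal/mol, are about the same.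

The geometries of the two saddle points come next. With C4 meeting the methyl-bearing carbon, the optimised structure has 2.24 Å for C4-C9 and 2.86 Å for S7-C3 at the transition state of the substituted carbon at carbon path. With C4 meeting the terminal carbon C3, the computed geometry shows 2.23 Å for C4-C3 and 2.98 Å for S7-C9 at the transition state of the substituted carbon at sulfur path.

The barriers of the two paths can now be set against each other. Side by side, the barrier in electronic energy above the separated molecules at ωB97M-V/def2-TZVP//B3LYP-D3(BJ)/def2-SVP in the gas phase of the substituted carbon at carbon path and that of the substituted carbon at sulfur path lie 0.9 kcal/mol apart, which counts as about the same. The substituted carbon at sulfur path and the substituted carbon at carbon path lie too close to name a winner.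

How far have the forming bonds come at each saddle point? The bond orders are of Wiberg's kind, in the IAO basis, at B3LYP-D3(BJ)/def2-SVP. The mean share of their change in bond order that the two forming bonds have made at the transition state of the substituted carbon at sulfur path, 18%, and that at the transition state of the substituted carbon at carbon path, 19%, are about the same. The transition state is early in both paths. The balance between the two forming bonds is the next question. The synchronicity at the transition state of the substituted carbon at carbon path, 0.93, is larger than that at the transition state of the substituted carbon at sulfur path, 0.85, and at the transition state of the substituted carbon at carbon path, C4-C9 and S7-C3 are about equally far along.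

The two products come next: the reaction energy in electronic energy between the separate, relaxed molecules of the two sides at ωB97M-V/def2-TZVP//B3LYP-D3(BJ)/def2-SVP in the gas phase on the substituted carbon at sulfur path, -88.4 kcal/mol, and that on the substituted carbon at carbon path, -87.8 kcal/mol, are about the same. Finally, the barrier in electronic energy above the separated molecules at B3LYP-D3(BJ)/def2-SVP in the gas phase on the substituted carbon at sulfur path, 7.0 kcal/mol, is lower than that on the substituted carbon at carbon path, 8.3 kcal/mol.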